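On seeing the structures, the forecaster thought of a three-membered ring opening coupled to a hydrogen shift across a ring bond that stays. What can be read off the drawing itself? The reactant `N=[C:8]1[CH:2](O)[CH:9]1O` is a ring of three carbons, C8, C2 and C9. C8 carries the imine nitrogen, C2 and C9 each carry a hydroxyl group, and H9 sits on C9. In the product `[H]/N=[CH:8]\[C:9](O)=[CH:2]/O` the ring is gone. C2-C8 breaks, C9-H9 breaks, C8-H9 forms, and C9-C2 rises to a double bond. The four reacting atoms, H9, C9, C2 and C8, make up a ring of four at the saddle point.

What has to be known to guess a barrier from that? The forecaster reasoned that the hydroxyl group on C2 and the imine at C8 would polarise the ring bond between them and make it cheaper to stretch. It expected the shift of the hydrogen between neighbouring carbons to be the costly part, with a tight geometry that should dominate the barrier. The forecaster argued that opening the small ring and the developing conjugation would offset part of that cost. For the geometry, the forecaster thought that the ring bond should already be largely broken at the saddle point, since opening of the ring would drive the early part of the motion. The hydrogen was expected to sit roughly between its two carbons, with its old bond stretched. With one change advanced and the other in the middle, the forecaster judged that the transition state would be central overall.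

Where do the atoms stand at the saddle point? The calculation gives C9-H9 at 1.33 Å and C2-C8 at 2.48 Å and C8-H9 at 1.39 Å at the transition state. Lengths alone say nothing about how much bonding remains, and for that a scheme has to be named: the charges are IAO charges and the bond orders are of Wiberg's kind, in the IAO basis, at B3LYP-D3(BJ)/def2-SVP on the data set's geometries. In these terms the calculation gives a C9-H9 bond order of 0.41 at the transition state, a C8-H9 bond order of 0.43 and a C2-C8 bond order of 0.26. The ring bond that stays shows a C9-C2 bond order of 1.34. How far has each bond changed? For the ring bond, C2-C8 stands at 72% of its change in bond order; for the two bonds to hydrogen, C9-H9 stands at 56% of its change in bond order, and C8-H9 stands at 47% of its change in bond order. Set side by side, C2-C8 is further along than C9-H9 at the transition state, and C2-C8 is further along than C8-H9 at the transition state. Over all three, on average the three forming and breaking bonds stand at 58% of their change in bond order at the transition state.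

How high does this saddle point lie? Before any energy, the convention: what follows is electronic energy at B3LYP-D3/TZVP in the gas phase wherever nothing else is named, with each barrier counted from the reactant as the data set optimised it on its own. Bond orders and charges are ours, at B3LYP-D3(BJ)/def2-SVP on the geometries of the RGD1 data set; the energies are that set's own, at B3LYP-D3/TZVP; the set assigned the saddle point to this reaction with a trained classifier, and it reports no path followed from it at a DFT level. The data set lists this step in the opposite direction: the side told here as the reactant is the one that it lists as the product, and the barrier told here is counted from the data set's own energies of the saddle point and of that side. The calculation gives a barrier of 66.6 kcal/mol in electronic energy at B3LYP-D3/TZVP in the gas phase (above the reactant as the data set optimised it on its own). Between the two sides it gives a reaction energy in electronic energy at B3LYP-D3/TZVP in the gas phase (between the molecules of the two sides, each as the data set optimised it on its own) that comes to -30.3 kcal/mol. For the way back it gives a reverse barrier in electronic energy at B3LYP-D3/TZVP in the gas phase (above the product as the data set optimised it on its own) that comes to 96.9 kcal/mol.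

Now the verdicts, item by item. On the bond from carbon to the shifting hydrogen: the blind forecast of 1.35 Å for C9-H9 at the transition state was 0.02 Å too long, which counts as a hit. On the opening ring bond: the forecast of 2.10 Å for C2-C8 was 0.38 Å too short. On the position of the saddle point: the blind forecast that the transition state would be central holds: the transition state is central. On the height: the blind forecast of 45.0 kcal/mol for the barrier in electronic energy at B3LYP-D3/TZVP in the gas phase (above the reactant as the data set optimised it on its own) was 21.6 kcal/mol too low.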